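`C=C/[CH:1]=[N+:7](/C)[O-:4].CO/[CH:8]=[CH:9]/C#N`

C1-C9 and O4-C8 have to be made in `C=C/[CH:1]=[N+:7](/C)[O-:4].CO/[CH:8]=[CH:9]/C#N>>C=C[C@@H:1]1[N:7](C)[O:4][C@H:8](OC)[C@H:9]1C#N`. Nothing on the drawing breaks outright: C1-N7 drops to a single bond, and C9-C8 drops to a single bond. C1 carries the vinyl group and is bonded to N7, which carries the methyl group and O4. In the other molecule, C8 carries the methoxy group and C9 carries the cyano group. N7 is drawn with a positive charge and O4 with a negative one, and the product has neither charge. The new ring holds C1, N7, O4, C8 and C9, so five atoms.

As drawn, from left to right, this step is a 1,3-dipolar cycloaddition of a nitrone to an alkene.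

The saddle point I am looking at is the endo one, with the cyano group as the reference. So what do I write down as its barrier? How high does it stand over the two separated molecules? And going from one kind of energy to the next, which terms move that number and which leave it in place?

Start with the bare number. Unless something else is named, an energy here is an electronic energy at ωB97M-V/def2-TZVP on geometries from B3LYP-D3(BJ)/def2-SVP in the gas phase and a barrier is counted from the separated molecules. The endo saddle point comes with a barrier of 9.8 kcal/mol at ωB97M-V/def2-TZVP//B3LYP-D3(BJ)/def2-SVP in the gas phase, in electronic energy, above the separated molecules. From here on it is the same saddle point throughout, one kind of energy after another.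

Zero-point energy is the vibrational energy a molecule retains even in its ground vibrational state. With that term in place, the step has a barrier of 10.7 kcal/mol at ωB97M-V/def2-TZVP//B3LYP-D3(BJ)/def2-SVP in the gas phase, in electronic energy with zero-point energy, above the separated molecules. Written as a shift, at B3LYP-D3(BJ)/def2-SVP in the gas phase, electronic energy with zero-point energy in place of electronic energy moves the barrier, counted from the separated molecules, by 0.9 kcal/mol: the two values count as about the same.

Enthalpy is the next stop, and the step has a barrier of 10.1 kcal/mol at ωB97M-V/def2-TZVP//B3LYP-D3(BJ)/def2-SVP in the gas phase, in enthalpy, above the separated molecules. As a shift, at B3LYP-D3(BJ)/def2-SVP in the gas phase, enthalpy in place of electronic energy moves the barrier, counted from the separated molecules, by 0.3 kcal/mol: the two values count as about the same.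

Free energy comes next, in its plain harmonic form, and there the step has a barrier of 23.8 kcal/mol at ωB97M-V/def2-TZVP//B3LYP-D3(BJ)/def2-SVP in the gas phase, in free energy (harmonic, 1 atm), above the separated molecules. Written the same way, at B3LYP-D3(BJ)/def2-SVP in the gas phase, free energy (harmonic, 1 atm) in place of electronic energy raises the barrier, counted from the separated molecules, by 14.0 kcal/mol.

Now the low modes: treated after Grimme, they give the step a barrier of 24.2 kcal/mol at ωB97M-V/def2-TZVP//B3LYP-D3(BJ)/def2-SVP in the gas phase, in free energy (low modes after Grimme, 1 atm), above the separated molecules. As a shift, at B3LYP-D3(BJ)/def2-SVP in the gas phase, free energy (low modes after Grimme, 1 atm) in place of electronic energy raises the barrier, counted from the separated molecules, by 14.4 kcal/mol.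

The standard state is the final switch. With it switched, the harmonic free energy gives a barrier of 21.9 kcal/mol at ωB97M-V/def2-TZVP//B3LYP-D3(BJ)/def2-SVP in the gas phase, in free energy (harmonic, 1 M), above the separated molecules. The shift form reads like this: at B3LYP-D3(BJ)/def2-SVP in the gas phase, free energy (harmonic, 1 M) in place of electronic energy raises the barrier, counted from the separated molecules, by 12.1 kcal/mol. In that same standard state, with the low modes after Grimme, the step has a barrier of 22.3 kcal/mol at ωB97M-V/def2-TZVP//B3LYP-D3(BJ)/def2-SVP in the gas phase, in free energy (low modes after Grimme, 1 M), above the separated molecules. Likewise, at B3LYP-D3(BJ)/def2-SVP in the gas phase, free energy (low modes after Grimme, 1 M) in place of electronic energy raises the barrier, counted from the separated molecules, by 12.5 kcal/mol.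

Where does the step lead, once the ring is closed?

The step shows a -21.8 kcal/mol reaction energy at ωB97M-V/def2-TZVP//B3LYP-D3(BJ)/def2-SVP in the gas phase, in electronic energy, between the minima at the two ends of the path.

The path has a -11.0 kcal/mol reaction energy at B3LYP-D3(BJ)/def2-SVP in the gas phase, in electronic energy, between the minima at the two ends of the path.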